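Which groups sit on the reacting atoms, and which sit next to them? The step as drawn is `[H]/N=[C:5](/C/[CH:1]=[N:3]/C)[O:7]C>>[H]/N=[C:5]1/C[CH:1]([O:7]C)[N:3]1C`. In the open chain `[H]/N=[C:5](/C/[CH:1]=[N:3]/C)[O:7]C`, C5 carries a methoxy group through O7 and a double bond to a nitrogen that bears hydrogen. C1 bears one hydrogen and a double bond to N3, and N3 bears a methyl group. A methylene carbon links C5 to C1.

In this step a carbon-nitrogen bond forms, a carbon-oxygen bond forms, a carbon-oxygen bond breaks and a carbon-nitrogen double bond becomes a single bond; the steps of its class, steps that start from one molecule, taken from a public data set and computed anew, all share this pattern of bonds between the same elements. For the class it counts which bonds change and which of them share an atom, nothing else in the molecule; no member has more than 9 non-hydrogen atoms.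

Which atoms change partners? O7 starts on C5 and ends on C1: the C5-O7 bond breaks and the C1-O7 bond forms. N3 is the other atom that moves its allegiance: the C5-N3 bond forms, and C1-N3 drops to a single bond.

What do these four bonds have in common at the saddle point? There the reacting atoms C1, N3, C5 and O7 form a ring of four atoms.

What is new in the product? The molecule `[H]/N=[C:5]1/C[CH:1]([O:7]C)[N:3]1C` holds a four-membered ring made of C5, the methylene carbon, C1 and N3. C1 now bears the methoxy group, and C5 has lost its oxygen and is bonded to N3.

Both barriers are electronic energies in the gas phase, counted from the minimum at the reactant end of the path, on geometries from B3LYP-D3(BJ)/def2-SVP. This step's barrier reads 87.8 kcal/mol at M06-2X/def2-TZVP and 84.5 kcal/mol at ωB97M-V/def2-TZVP, a move by -3.3 kcal/mol. That move has a median of -2.6 kcal/mol in its class (74 steps computed alike) and runs from -3.7 kcal/mol to -1.8 kcal/mol in eight of ten: this step lies inside that span. The barrier at ωB97M-V/def2-TZVP of a next step computed alike is estimated by its barrier at M06-2X/def2-TZVP with the class's median added, give or take 1.1 kcal/mol: the sum lay that near in eight of ten or more of the steps counted. Taken as it is, this step's barrier at M06-2X/def2-TZVP misses the one at ωB97M-V/def2-TZVP by 3.3 kcal/mol; with the median added it reads 85.2 kcal/mol and misses by 0.7 kcal/mol: within the allowance. The 74 steps counted include this step.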